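How far along its path does the saddle point of this step lie, and does that go with other steps of its kind?

Let us take it slowly and begin at the reactant end of the path, before any bond has started to change. The reaction as drawn is `CCO[C:8]1=[CH:3][C@@H:6](c2ccccc2)[S:1](=O)(=O)[CH2:5]1>>CCO[C:8](/[CH:3]=[CH:6]\c1ccccc1)=[CH2:5].O=[S:1]=O`. The step drawn here, read from left to right, is a cheletropic loss of sulfur dioxide from a 3-sulfolene to a diene.

Look at the reactant on its own, `CCO[C:8]1=[CH:3][C@@H:6](c2ccccc2)[S:1](=O)(=O)[CH2:5]1`. It holds a five-membered ring made of S1, C5, C8, C3 and C6. S1 is a sulfur atom, bonded to C5 and C6 in the ring, and it carries two oxygen atoms by double bonds. C8 and C3 share the ring's carbon-carbon double bond.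

Now go round the ring and note what each carbon bears. C8 carries an ethoxy group through that group's oxygen. C3 carries one hydrogen. C6 carries a phenyl group and one hydrogen, and it is a stereocentre as drawn. C5 is a methylene group, with its two hydrogens. The two carbons bonded to S1 are different: C6 bears the phenyl group, and C5 stands next to C8, which bears the ethoxy group.

Now read across the arrow. Two bonds break, C6-S1 and C5-S1. S1 leaves the carbon skeleton still holding its two oxygen atoms, and that is the product `O=S=O`. The five-membered ring is gone. What remains is a chain of four carbons in the order C5, C8, C3, C6, and that is the diene `C=C(/C=C\c1ccccc1)OCC`.

Within that chain the bonding changes at three places. C6-C3 rises to a double bond. C8-C5 rises to a double bond. C3-C8 drops to a single bond. Every group stays on its carbon: the ethoxy group on C8, the phenyl group on C6, and each hydrogen where it stood. In the diene, C5 is a methylene end and C6 is the end that bears the phenyl group.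

Your question, then, concerns the two breaking bonds, C6-S1 and C5-S1, and how far they have come at the saddle point.

A bond's progress is the share made of its change in Wiberg bond order from end to end of the path; the energies, electronic, in the gas phase, at B3LYP-D3(BJ)/def2-SVP, count from the minimum at the reactant end of the path. This step's barrier is 15.1 kcal/mol and its reaction energy -0.7 kcal/mol. The saddle point in numbers: C6-S1 2.51 Å (bond order 0.24) and C5-S1 2.05 Å (bond order 0.54). There the two breaking bonds have come 48% of their way on the mean; in its class, 408 steps computed alike, the median is 54% and eight of ten lie between 50% and 58%: this step lies under the lower end of that span. Cut in two at their median reaction energy, +1.1 kcal/mol, these steps stand so: the half with the lower reaction energies has its saddle points at a median of 54%, the other half at 55%: within a point of each other: in this class the two halves do not part; this step is of the half with the lower reaction energies. Three classes computed alike, in the order of their median reaction energies, each with that median and with the median of how far the bonds have come at its saddle points: 273 steps of the kind a 1,3-dipolar cycloaddition of a nitrile imine to an alkene: -56.0 kcal/mol, 23%; 36 steps of the kind a transfer of two hydrogens from an amine borane to an imine: -19.1 kcal/mol, 38%; this step's own class, 408 steps: +1.1 kcal/mol, 54%. Within 4 points of the median of this step's class: there lie eight of ten or more of its steps, and so much a next step of the class has to allow for. With the geometries unchanged, a better level, ωB97M-V/def2-TZVP, gives this step a barrier of 30.6 kcal/mol and a reaction energy of +11.9 kcal/mol. In electronic energy the step is therefore uphill, not downhill. At ωB97M-V/def2-TZVP the median reaction energy for this step's class would be about +14 kcal/mol in place of +1.1 kcal/mol.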